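How high is the barrier for `FC(F)[CH2:3][OH:8].CCCC[C:7](C)=[O:9]>>FC(F)[CH:3]=[O:8].CCCC[C@H:7](C)[OH:9]`, and what does its transition state look like?

The forecaster thought at once of a single concerted event in which H3 would move from C3 to C7 and H8 would move from O8 to O9. As drawn, from left to right, this step is an uncatalysed transfer of two hydrogens from an alcohol to a carbonyl group. Partner A is `[OH:8][CH2:3]C(F)F`, which bears H8, C3, H3 and O8, and partner B is `CCCC[C:7](C)=[O:9]`, which bears C7 and O9.

Look at the drawing slowly. In partner A, C3 carries H3 and a difluoromethyl group, and O8 carries H8. In partner B, C7 is double-bonded to O9 and carries a methyl group and a butyl group. Two bonds form, H3-C7 and H8-O9, and two break, H3-C3 and O8-H8. In the same step C3-O8 rises to a double bond and C7-O9 drops to a single bond.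

Now follow the reasoning that came from these structures alone. With no metal or acid to organise the event, a strong carbon-hydrogen bond would have to break with little stabilisation along the way. Electron density would also have to be pushed from an alcohol oxygen into a carbonyl carbon. The forecaster judged this a hard transfer. The substituents were thought to make matters worse. The forecaster argued that the difluoromethyl group would make H3 a poorer hydride donor. The same group should also raise the energy of the partial positive charge on C3 as H3 departed. The methyl and butyl groups should make C7 a slightly weaker hydride acceptor. The forecaster reasoned that turning a primary alcohol and a ketone into an aldehyde and a secondary alcohol would be uphill. The difluoromethyl group should add to that by destabilising the aldehyde. From an endothermic step the forecaster inferred a transition state that would resemble the products. H3 should stand close to C7 by then, and H8 should sit largely on O9. The forecaster concluded with a figure for the barrier, a stretched H3-C3, a lengthened O8-H8 and a late transition state.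

Now we can turn to the calculation, and we begin with geometry. The optimised saddle point has a single imaginary frequency of 1217i cm-1. Take the bond that H3 leaves. The path opens with H3-C3 measuring 1.11 Å at the reactant end of the path and comes to H3-C3 measuring 1.32 Å at the transition state. The forecast of 1.40 Å for H3-C3 is 0.08 Å longer than the calculated value and counts as a hit.

Next comes the hydroxyl bond of partner A, which runs from O8-H8 measuring 0.98 Å at the reactant end of the path to O8-H8 measuring 1.30 Å at the transition state. The forecast of 1.18 Å for O8-H8 is 0.12 Å shorter than the calculated value.

The two bonds being made belong to the same geometry, with H3-C7 measuring 1.36 Å and H8-O9 measuring 1.11 Å. They finish with H3-C7 measuring 1.11 Å at the product end of the path and H8-O9 measuring 0.97 Å.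

What does this geometry cost? Unless something else is named, barriers are counted from the complex of the two partners and given in electronic energy, in the gas phase, at ωB97M-V/def2-TZVP//B3LYP-D3(BJ)/def2-SVP. The energy can be taken apart, and the 62.7 kcal/mol of electronic energy to distort partner A, the 18.1 kcal/mol of electronic energy to distort partner B and the electronic interaction energy of -55.7 kcal/mol between them add up to the barrier of 25.1 kcal/mol in electronic energy above the separated molecules at B3LYP-D3(BJ)/def2-SVP in the gas phase. For the step itself, the calculation gives a barrier of 41.9 kcal/mol above the complex of the two partners, in electronic energy at ωB97M-V/def2-TZVP//B3LYP-D3(BJ)/def2-SVP in the gas phase. The blind forecast of 46.0 kcal/mol for the barrier in electronic energy above the complex of the two partners at ωB97M-V/def2-TZVP//B3LYP-D3(BJ)/def2-SVP in the gas phase lies 4.1 kcal/mol over the calculated value.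

Which pair of frontier orbitals lies closest? The gap from the HOMO of partner A to the LUMO of partner B at B3LYP-D3(BJ)/def2-SVP, 7.5 eV, is smaller than the gap from the HOMO of partner B to the LUMO of partner A at B3LYP-D3(BJ)/def2-SVP, 8.1 eV.

And where does the charge go? Charges are IAO charges and bond orders are Wiberg bond orders in the IAO basis, at B3LYP-D3(BJ)/def2-SVP. Partner A has given up 0.12 e of charge at the transition state, and partner B has taken up 0.12 e of charge at the transition state. The carbonyl carbon of partner B shows a charge of 0.41 e on C7 at the reactant end of the path and a charge of 0.29 e on C7 at the transition state. Its oxygen shows a charge of -0.39 e on O9 at the reactant end of the path and a charge of -0.48 e on O9 at the transition state.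

That leaves the look of the transition state, so let us go through the bonds in pairs. The two bonds to H3 show an H3-C3 bond order of 0.48 and an H3-C7 bond order of 0.43. The two bonds to H8 show an O8-H8 bond order of 0.33 and an H8-O9 bond order of 0.54. The two carbon-oxygen bonds stand at a C3-O8 bond order of 1.36 and a C7-O9 bond order of 1.25.

How far has each pair come? H3-C3 has made 48% of its change in bond order, and H3-C7 has made 47% of its change in bond order. At the transition state, H3-C3 and H3-C7 are about equally far along. O8-H8 has made 60% of its change in bond order at the transition state, and H8-O9 has made 60% of its change in bond order. H8-O9 and O8-H8 are about equally far along at the transition state. Along the path the bonds change in one stage. On average the four forming and breaking bonds stand at 54% of their change in bond order at the transition state. The blind forecast that the transition state would be late does not hold: the saddle point is central.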